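Could you take me through this step bond by bond: `C[C:1]1=[C:8](c2c(F)c(F)c(F)c(F)c2F)[O:6][C:7](=[O:5])[C:2]1=[O:9]>>C[C:1]([C:8](c1c(F)c(F)c(F)c(F)c1F)=[O:6])=[C:2]=[O:9].[C-:7]#[O+:5]`?

O6-C7 and C7-C2 are the two bonds that have to break, and no bond has to form. As drawn, from left to right, this step is a loss of carbon monoxide from a furan-2,3-dione to an alpha-oxoketene.

Start with the reactant. It has a five-membered ring of four carbons and one oxygen, running C1, C2, C7, O6, C8 and back to C1. C1 carries a methyl group and is joined to C8 by the one carbon-carbon double bond of the ring. C8 carries a phenyl ring with fluorine on all five of its free positions, and it is also bonded to the ring oxygen O6. C2 is a carbonyl carbon with O9 as its oxygen, and C7 is a carbonyl carbon with O5 as its oxygen. C7 therefore has three partners: O6, C2 and O5. Both bonds that break end at C7, and O5 is the partner it keeps.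

Now take the bonds that change order as drawn. O6-C8 rises to a double bond, C2-C1 rises to a double bond, and C1-C8 drops to a single bond. C7-O5 is drawn double in the reactant and triple in carbon monoxide. The ring is gone in the products. The new open-chain product has C2 double-bonded on both sides, to C1 and to O9, and C8 is a ketone carbon with O6 as its oxygen. C7 and O5 make up the second product, with C7 bearing nothing else.

Both barriers are electronic energies in the gas phase, counted from the reactant at its lowest located minimum, on geometries from B3LYP-D3(BJ)/def2-SVP.

This step's barrier reads 31.7 kcal/mol at M06-2X/def2-TZVP and 30.5 kcal/mol at ωB97M-V/def2-TZVP, a move by -1.2 kcal/mol.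

For that change the class's median is -1.0 kcal/mol over 219 steps computed alike; eight of ten lie between -1.5 kcal/mol and -0.4 kcal/mol; this step lies inside that span.

A next step of this class computed alike: its barrier at M06-2X/def2-TZVP plus the class's median, give or take 0.6 kcal/mol, is what to expect at ωB97M-V/def2-TZVP: it held in eight of ten or more of these steps.

This step's own sum, 30.7 kcal/mol, misses its barrier at ωB97M-V/def2-TZVP by 0.2 kcal/mol: within the allowance.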